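In `CCO[C@@H:2]1[CH:5]=[N:3][CH2:8]1>>CCO/[CH:2]=[CH:5]/[N:3]=[CH2:8]`, at what length of the ring bond C2-C8 does the saddle point lie, and how high is it?

The step drawn here, read from left to right, is a four-electron ring opening of a 1-azetine.

Start from the drawn reactant. It is a four-membered ring of C2, C5, N3 and C8. C2 bears an ethoxy group and one hydrogen, C5 bears one hydrogen, and C8 is a methylene carbon; the only double bond in the ring joins C5 and N3. In the product the open chain runs C2, C5, N3, C8, with the ethoxy group still on C2. One bond breaks, C2-C8, and none forms. C2-C5 rises to a double bond, N3-C8 rises to a double bond, and C5-N3 drops to a single bond.

Three questions stand open. How far has C2-C8 stretched at the transition state? How far have the other three bonds moved in order? Does charge shift between the two carbons of the breaking bond, one of which carries the ethoxy oxygen?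

The optimised structures have C2-C8 measuring 1.57 Å at the reactant end of the path and C2-C8 measuring 2.09 Å at the transition state. The charges are IAO charges and the bond orders are of Wiberg's kind, in the IAO basis, at B3LYP-D3(BJ)/def2-SVP. The breaking bond retains a C2-C8 bond order of 0.55 at the transition state, and C2-C8 has made 46% of its change in bond order. The remaining three bonds stand at a C2-C5 bond order of 1.25, an N3-C8 bond order of 1.32 and a C5-N3 bond order of 1.62. The carbon with the ethoxy group has a charge of 0.06 e on C2 at the reactant end of the path and a charge of 0.02 e on C2 at the transition state. The methylene carbon has a charge of -0.15 e on C8 at the reactant end of the path and a charge of -0.18 e on C8 at the transition state. As for its place on the path, the transition state is central, and the path has a single stage.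

How high, then, is this saddle point? Barriers are counted from the reactant at its lowest located minimum; unless something else is named they are given in electronic energy, in the gas phase, at PBE0-D3(BJ)/def2-SVP//B3LYP-D3(BJ)/def2-SVP. The climb comes out as a barrier of 27.6 kcal/mol in electronic energy above the reactant at its lowest located minimum at PBE0-D3(BJ)/def2-SVP//B3LYP-D3(BJ)/def2-SVP in the gas phase. The step ends with a -10.6 kcal/mol reaction energy in electronic energy between the separate, relaxed molecules of the two sides at PBE0-D3(BJ)/def2-SVP//B3LYP-D3(BJ)/def2-SVP in the gas phase.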